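Two cyano groups and an oxazole ring stand beside the reacting atoms of the step `N#C[C:2]1=[C:6](C#N)[C@@H:5]2[CH2:7][CH2:9][C@H:10]1[CH:1]=[C:8]2c1ncco1>>N#C[c:2]1[c:6](C#N)[cH:5][c:8](-c2ncco2)[cH:1][cH:10]1.[CH2:7]=[CH2:9]`. As drawn, from left to right, this step is a retro-Diels-Alder loss of an alkene from a bicyclooctadiene to an arene. The reactant `N#C[C:6]1=[C:2](C#N)[C@@H:10]2[CH:1]=[C:8](c3ncco3)[C@H:5]1[CH2:7][CH2:9]2` has two bridgehead carbons, C5 and C10, each carrying one hydrogen, and three two-carbon bridges run between them. One bridge is the double bond C6-C2, with a cyano group on each carbon; C6 is bonded to C5, and C2 to C10. Another is the double bond C1-C8: C8 carries the oxazole ring through the ring carbon between oxygen and nitrogen, C1 carries one hydrogen, C8 is bonded to C5, and C1 to C10. The remaining bridge is made of two methylene carbons, with C7 on C5 and C9 on C10. Two molecules stand on the product side. Ethene, `[CH2:7]=[CH2:9]`, consists of C7 and C9 with their hydrogens. The other product, `N#C[c:2]1[cH:10][cH:1][c:8](-c2ncco2)[cH:5][c:6]1C#N`, is a benzene ring made of C1, C2, C5, C6, C8 and C10, with cyano groups on the neighbouring carbons C2 and C6 and the oxazole ring on C8, and with C5 between C6 and C8. C5-C7 breaks, and C10-C9 breaks. No bond joins two atoms that were apart in the reactant. C7-C9 rises to a double bond. C5-C6, C5-C8, C2-C10 and C10-C1 gain double-bond character as bonds of the benzene ring. The two levels differ in how the energy is computed, not in the structures: the geometries are those of B3LYP-D3(BJ)/def2-SVP; electronic energies in the gas phase are used throughout; reaction energies are differences between the separate, relaxed molecules of the two sides. From M06-2X/def2-TZVP to ωB97M-V/def2-TZVP this step's reaction energy goes from 4.4 kcal/mol to 7.7 kcal/mol; that is a shift of +3.3 kcal/mol. For this class (149 counted steps), the same change of level shifts the reaction energy by +3.3 kcal/mol in the median, by +2.9 kcal/mol to +3.8 kcal/mol in eight of ten; this step, one of those counted, lies inside that span. As to a further step of the class, the reaction energy at ωB97M-V/def2-TZVP is estimated as the one at M06-2X/def2-TZVP plus 3.3 kcal/mol, give or take 0.5 kcal/mol (how far that span reaches from its median); such a margin covers the move from one level to the other and says nothing of the error left at the second. On this step 4.4 kcal/mol plus 3.3 kcal/mol gives 7.7 kcal/mol, which is the value computed at ωB97M-V/def2-TZVP to the tenth.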